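Before any energy is trusted, what do the structures themselves say? In `C=[C:5](C/[C:3](O)=[CH:8]\C)[C:6](C)=O`, C5 carries a terminal methylene group, the acetyl carbon C6, and a methylene link that leads on to C3. C3 bears a hydroxyl group and is drawn with a double bond to C8, which holds a methyl group and one hydrogen. C6 is a ketone carbon with its own methyl group.

In the product `C=[C:5]1C[C:3]1(O)[CH:8](C)[C:6](C)=O`, C5 and C3 are joined, and with the methylene link between them they make a three-membered ring as drawn. The acetyl group now stands on C8. The bookkeeping is plain. C3-C5 forms. C6-C8 forms. C6-C5 breaks. C3-C8 drops to a single bond. At the saddle point the reacting atoms C3, C5, C6 and C8 form a ring of four atoms.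

What has to be fixed before a barrier can be quoted at all? The convention comes ahead of everything: what follows is electronic energy at B3LYP-D3(BJ)/def2-SVP in the gas phase wherever nothing else is named, with each barrier counted from the minimum at the reactant end of the path. The saddle point and the minima on both sides were optimised at B3LYP-D3(BJ)/def2-SVP, and every other level named below is a single point on those geometries.

How far does the number depend on the level that is named with it? What does the dispersion term alone do here? The calculation finds that at B3LYP-D3(BJ)/def2-SVP, in electronic energy, the D3(BJ) dispersion term moves the barrier, counted from the minimum at the reactant end of the path, by 0.9 kcal/mol, which counts as about the same.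

What does going to a different level with a different basis set do? For one of them, in electronic energy in the gas phase, the change from B3LYP-D3(BJ)/def2-SVP to M06-2X/def2-TZVP//B3LYP-D3(BJ)/def2-SVP lowers the barrier, counted from the minimum at the reactant end of the path, by 1.2 kcal/mol. For the other, in electronic energy in the gas phase, the change from B3LYP-D3(BJ)/def2-SVP to ωB97M-V/def2-TZVP//B3LYP-D3(BJ)/def2-SVP lowers the barrier, counted from the minimum at the reactant end of the path, by 1.2 kcal/mol.

Only now is it worth asking how high the barrier stands at each level. Listed in that order, with the saddle point and the minima on both sides kept as optimised at B3LYP-D3(BJ)/def2-SVP, the barrier in electronic energy above the minimum at the reactant end of the path in the gas phase comes to 72.2 kcal/mol at B3LYP-D3(BJ)/def2-SVP, 73.0 kcal/mol at B3LYP/def2-SVP, 71.0 kcal/mol at M06-2X/def2-TZVP and 71.0 kcal/mol at ωB97M-V/def2-TZVP.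

One question is left: where does the product end of the path lie against the reactant end? The geometry's own level yields a reaction energy in electronic energy between the minima at the two ends of the path at B3LYP-D3(BJ)/def2-SVP in the gas phase that comes to 25.1 kcal/mol. Next stands a reaction energy in electronic energy between the minima at the two ends of the path at B3LYP/def2-SVP//B3LYP-D3(BJ)/def2-SVP in the gas phase that comes to 25.4 kcal/mol. The single points then supply a reaction energy in electronic energy between the minima at the two ends of the path at M06-2X/def2-TZVP//B3LYP-D3(BJ)/def2-SVP in the gas phase that comes to 21.5 kcal/mol, and finally a reaction energy in electronic energy between the minima at the two ends of the path at ωB97M-V/def2-TZVP//B3LYP-D3(BJ)/def2-SVP in the gas phase that comes to 22.2 kcal/mol.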